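A: What happens when this ketene meets this aldehyde, and how high is the barrier?

B: Look at the groups on the reacting atoms in `C[CH:2]=[C:9]=O.C1COC(C[CH:6]=[O:7])O1>>C[C@@H:2]1[C:9](=O)[O:7][C@@H:6]1CC1OCCO1`. On the left stand two neutral molecules. C2 carries a methyl group and one hydrogen, and a double bond ties it to C9. C9 carries no hydrogen at all: it has that double bond to C2 and a second double bond to its own oxygen, and this pair of double bonds on one carbon is what identifies `CC=C=O` as a ketene. In the other partner, `[O:7]=[CH:6]CC1OCCO1`, C6 is the aldehyde carbon. It bears one hydrogen, a double bond to O7, and a methylene group. That methylene group leads to a ring of five atoms, three carbons and two oxygens, and the ring carbon it reaches stands between both ring oxygens.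

Now compare the two sides of the arrow. In the product, `C[C@@H:2]1[C:9](=O)[O:7][C@@H:6]1CC1OCCO1`, C2 is bonded to C6 and C9 is bonded to O7. Those two connections are absent on the left, so C2-C6 forms and C9-O7 forms. C2-C9 drops to a single bond, and C6-O7 drops to a single bond. Walk from C2 to C6, on to O7, on to C9 and back to C2, and the path closes on itself. The product is a lactone with a ring of four atoms: three carbons and one oxygen. C9 keeps its own oxygen, now the carbonyl oxygen of that lactone. The methyl group stays on C2, and the methylene group with its ring stays on C6. The ring of five atoms keeps all its bonds. C2 and C6 are stereocentres in the drawn product, and each of them carries one hydrogen.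

How high, then, is the barrier on the way to this lactone?

Each number in a solvent rests on single points at the gas-phase geometries, in electronic energy at B3LYP-D3(BJ)/def2-SVP, and is set against the gas phase; the barrier is counted from the complex of the two partners; up to 0.5 kcal/mol counts as about the same.

The calculation finds a barrier of 25.8 kcal/mol in the gas phase for this step.

With the conductor-like model, acetonitrile lowers the barrier by 0.8 kcal/mol; toluene lowers it by 0.4 kcal/mol: the second counts as about the same as in the gas phase.

With SMD, acetonitrile lowers the barrier by 0.9 kcal/mol; toluene lowers it by 0.4 kcal/mol: the second counts as about the same as in the gas phase.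

For each solvent the two continuum models, the conductor-like one and SMD, give barriers within 0.5 kcal/mol of each other.

By charge is meant the IAO charge.

The labelled atoms are C2, the ketene carbon with the methyl group, C9, the ketene carbon with its own oxygen, C6, the aldehyde carbon, and O7, the aldehyde oxygen; at them C2-C6 and C9-O7 form, and C2-C9 and C6-O7 each drop to a single bond.

At the transition state the labelled atoms bear about as much charge, signs aside, as at the reactant end of the path.

Take 100 steps computed alike whose labelled atoms bear about as much charge, signs aside, at the transition state: acetonitrile in the conductor-like model lowers the barrier in 51 of them, leaves it about the same in 33 and raises it in 16; this step is among the 51 with the lower barrier; in SMD acetonitrile lowers this step's barrier.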